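Take the reaction on the board today: `CO[CH:3]=[C:7]=O.FC(F)(F)c1cccc([CH:5]=[O:9])c1>>CO[C@H:3]1[C:7](=O)[O:9][C@@H:5]1c1cccc(C(F)(F)F)c1`. The forecaster thought the substituents would set the polarity of this step. As drawn, from left to right, this step is a [2+2] cycloaddition of a ketene with a carbonyl compound to a beta-lactone. Now fix the players: partner A is `CO[CH:3]=[C:7]=O`, which bears C3 and C7, and partner B is `[O:9]=[CH:5]c1cccc(C(F)(F)F)c1`, which bears C5 and O9. The rest you can read off the drawing. C3 carries the methoxy group and is double-bonded to C7. C5 is the aldehyde carbon, double-bonded to O9, and its aryl ring carries the trifluoromethyl group. Two bonds form, C3-C5 and C7-O9. C3-C7 drops to a single bond, and C5-O9 drops to a single bond. The product is drawn with a four-membered ring.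

What would those substituents do? The forecaster mistakenly credited the methoxy group, rather than the ketene's own polarity, with making C3 nucleophilic, and reasoned that C7 would be the electrophilic site. It expected the trifluoromethyl group to make C5 more electrophilic.

How long would the forming bonds be at the transition state? The forecaster pictured C3 approaching C5 with the oxygen closing onto C7, and it expected the two distances to be close to each other.

How high would the climb be? The forecaster judged that the aldehyde carbonyl would be a poor partner. It expected the pairing of the two substituents to ease the climb and still leave it hard.

And where on the path would the saddle point sit? The forecaster reasoned that both bonds would still be long while the atoms would already be turning toward the ring, so the transition state should sit midway.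

Now open the calculation, and take the geometry to begin with. The optimised transition state has a C3-C5 distance of 2.59 Å at the transition state. The forecast of 2.05 Å for C3-C5 was 0.54 Å too short. Turn to the carbon-oxygen bond, and the saddle point shows a C7-O9 distance of 1.84 Å. The forecast of 2.00 Å for C7-O9 was 0.16 Å too long. Where do these two bonds end up? The path closes with a C3-C5 distance of 1.57 Å at the product end of the path and a C7-O9 distance of 1.37 Å.

How far have the bonds come at the saddle point? You need a convention for that question: by bond order is meant the Wiberg bond order in the IAO basis, by charge the IAO charge, at B3LYP-D3(BJ)/def2-SVP. The structure carries a C3-C5 bond order of 0.15 at the transition state and a C7-O9 bond order of 0.38. In the bonds drawn double in the partners you find a C3-C7 bond order of 1.43 and a C5-O9 bond order of 1.50. In terms of progress, C3-C5 has covered 16% of the way to its product bond order, and C7-O9 has covered 35% of the way to its product bond order. The two forming bonds have made 25% of their change in bond order on average. The blind forecast that the transition state would be central does not hold: the saddle point is early. What of the course of the path? The path has a single stage, and along the path C7-O9 changes before C3-C5.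

Now you can ask what it costs to reach this geometry. From here on, energies are given in enthalpy at ωB97M-V/def2-TZVP//B3LYP-D3(BJ)/def2-SVP in the gas phase, unless something else is named, and a barrier is counted from the complex of the two partners. Begin with the price of bending each partner into its shape at the saddle point: the electronic distortion energy of partner A at B3LYP-D3(BJ)/def2-SVP in the gas phase, 14.3 kcal/mol, is larger than that of partner B, 2.5 kcal/mol. Against that price stands an electronic interaction energy of -11.1 kcal/mol between the two distorted partners at the transition state at B3LYP-D3(BJ)/def2-SVP in the gas phase. The 14.3 kcal/mol of electronic energy to distort partner A, the 2.5 kcal/mol of electronic energy to distort partner B and the electronic interaction energy of -11.1 kcal/mol between them add up to the barrier of 5.7 kcal/mol in electronic energy above the separated molecules at B3LYP-D3(BJ)/def2-SVP in the gas phase.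

Which orbital pair faces the narrower gap? The gap from the HOMO of partner A to the LUMO of partner B at B3LYP-D3(BJ)/def2-SVP, 3.3 eV, is smaller than the gap from the HOMO of partner B to the LUMO of partner A at B3LYP-D3(BJ)/def2-SVP, 5.7 eV.

What lies at the far end of the path? The calculation places there a -33.3 kcal/mol reaction energy in enthalpy between the minima at the two ends of the path at ωB97M-V/def2-TZVP//B3LYP-D3(BJ)/def2-SVP in the gas phase.

One question remains for you: the height of the climb from the complex. The climb comes out as a 15.3 kcal/mol barrier in enthalpy above the complex of the two partners at ωB97M-V/def2-TZVP//B3LYP-D3(BJ)/def2-SVP in the gas phase. The blind forecast of 26.0 kcal/mol for the barrier in enthalpy above the complex of the two partners at ωB97M-V/def2-TZVP//B3LYP-D3(BJ)/def2-SVP in the gas phase was 10.7 kcal/mol too high.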